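Here is the step, and you can read the bonds straight off it: `C[c:5]1nc[cH:8][n:1][n:3]1.CC(C)[C:4]#[CH:7]>>CC(C)[c:4]1[cH:8]cn[c:5](C)[cH:7]1.[N:1]#[N:3]`. C5-C7 and C8-C4 have to form, and C5-N3 and N1-C8 have to break. N1 and N3 leave the ring as dinitrogen. Who is who? Partner A is `C[c:5]1nc[cH:8][n:1][n:3]1`, which bears N1, N3, C5 and C8, and partner B is `[CH:7]#[C:4]C(C)C`, which bears C4 and C7. What sits on the reacting atoms? In partner A, C5 carries a methyl group and C8 a hydrogen. In partner B, C4 carries the isopropyl group and C7 a hydrogen. As drawn, from left to right, this step is a Diels-Alder reaction of a triazine or pyridazine with an alkyne in which dinitrogen leaves in the same kinetic step. From the saddle point the path followed at this level leads down to the aromatic ring and dinitrogen and passes the bicyclic adduct's geometry without stopping at a minimum.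

Now you have some questions to settle. What does the saddle point look like? The optimised structure has C5-C7 at 2.14 Å and C8-C4 at 2.20 Å and C5-N3 at 1.39 Å and N1-C8 at 1.38 Å at the transition state. Where did the two breaking bonds begin? The path opens with C5-N3 measuring 1.34 Å at the reactant end of the path and N1-C8 measuring 1.33 Å. And where do the two forming bonds finish? The path closes with C5-C7 measuring 1.40 Å at the product end of the path and C8-C4 measuring 1.40 Å.

How far has each bond come? You need a measure for that, and here bond orders are Wiberg bond orders in the IAO basis, at B3LYP-D3(BJ)/def2-SVP. Take the forming pair: C5-C7 has covered 25% of the way to its product bond order at the transition state, and C8-C4 has covered 23% of the way to its product bond order. Take the breaking pair: C5-N3 has covered 16% of the way to its product bond order, and N1-C8 has covered 15% of the way to its product bond order. Do the two new bonds move as a pair? Along the path C5-C7 and C8-C4 change together. How do the forming bonds compare with the breaking ones along the path? Along the path C5-C7 changes before C5-N3, and along the path N1-C8 lags behind C8-C4. Where does the saddle point lie between the two ends? On average the four forming and breaking bonds stand at 20% of their change in bond order at the transition state, and the transition state is early. What shape does the whole path take? The path runs in two stages through a single transition state, with no minimum between them.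

Now for the cost. Unless the sentence names something else, read every energy as electronic energy at ωB97M-V/def2-TZVP on geometries from B3LYP-D3(BJ)/def2-SVP in the gas phase and every barrier as measured from the complex of the two partners. How high is the climb? The calculation gives a 28.7 kcal/mol barrier above the complex of the two partners, in electronic energy at ωB97M-V/def2-TZVP//B3LYP-D3(BJ)/def2-SVP in the gas phase. What does it take to bend each partner into shape? Here the electronic distortion energy of partner A at B3LYP-D3(BJ)/def2-SVP in the gas phase, 22.3 kcal/mol, is larger than that of partner B, 13.1 kcal/mol. Which pair of frontier orbitals lies closer? The gap from the HOMO of partner A to the LUMO of partner B at B3LYP-D3(BJ)/def2-SVP, 7.5 eV, is larger than the gap from the HOMO of partner B to the LUMO of partner A at B3LYP-D3(BJ)/def2-SVP, 5.2 eV. And where does the step end? In the calculation, it closes with a -95.7 kcal/mol reaction energy between the minima at the two ends of the path, in electronic energy at ωB97M-V/def2-TZVP//B3LYP-D3(BJ)/def2-SVP in the gas phase.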